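`C[OH:8].[H]/N=[CH:2]/[C:6](=C)C`

Methanol carries a methyl group and the hydrogen H8 on O8; in the imine partner, C2 bears one hydrogen and a double bond to a nitrogen that holds a hydrogen of its own, and a single bond joins C2 to C6, which bears a methyl group and a double bond to a methylene end: `C[OH:8].[H]/N=[CH:2]/[C:6](=C)C>>C=[C:6](C)[O:8]C.N=[CH2:2]`. The class of this step gathers steps that start from two molecules, drawn from a public data set and recomputed alike, in each of which, as here, a carbon-hydrogen bond forms, a carbon-oxygen bond forms, a carbon-carbon bond breaks and a hydrogen-oxygen bond breaks. For the class it counts which bonds change and which of them share an atom, nothing else in the molecules; no member has more than 10 non-hydrogen atoms. Two bonds break in this step: O8-H8 in the alcohol, and C6-C2, the single bond between the imine carbon and the alkene carbon of the partner. That cut divides the partner into a piece with the nitrogen and a piece with the methylene end. Two bonds form: H8-C2 and O8-C6, each joining an atom of the alcohol to an atom of the partner. The reacting atoms O8, H8, C2 and C6 make up a ring of four atoms at the transition state. The products are the enol ether `C=[C:6](C)[O:8]C`, in which C6 now bears O8 in place of C2, and methanimine `[CH2:2]=N`, in which C2 now bears two hydrogens, the former H8 among them. Barriers from the separated molecules, in electronic energy, in the gas phase, on geometries optimised at B3LYP-D3(BJ)/def2-SVP. -4.5 kcal/mol: by so much this step's barrier moves from B3LYP/def2-SVP, 93.3 kcal/mol, to B3LYP-D3(BJ)/def2-SVP, 88.8 kcal/mol. In its class, 69 steps computed alike, the same change comes to -4.2 kcal/mol in the median and to between -5.2 kcal/mol and -3.4 kcal/mol in eight of ten: this step lies inside that span. The barrier at B3LYP-D3(BJ)/def2-SVP of a next step computed alike is estimated by its barrier at B3LYP/def2-SVP with the class's median added, give or take 1.0 kcal/mol: the sum lay that near in eight of ten or more of the steps counted. This step's own barriers, 93.3 kcal/mol at B3LYP/def2-SVP and 88.8 kcal/mol at B3LYP-D3(BJ)/def2-SVP, differ by 4.5 kcal/mol; the class's median added gives a sum of 89.1 kcal/mol, 0.3 kcal/mol away: within the allowance. This step is itself among the 69 steps counted.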